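`Br[C:9]#[N+:2][O-:4].CO/[CH:8]=[CH:3]/C=O`

A bromine atom sits on C9 of `Br[C:9]#[N+:2][O-:4]`, and C9 is the carbon end of the chain C9, N2, O4, with a formal positive charge on N2 and a formal negative charge on O4. In `CO/[CH:8]=[CH:3]/C=O` the double bond C8-C3 carries a methoxy group on C8 and a formyl group on C3, drawn trans to each other, and each of these two alkene carbons also bears one hydrogen. The reaction as drawn is `Br[C:9]#[N+:2][O-:4].CO/[CH:8]=[CH:3]/C=O>>CO[C@H:8]1[O:4][N:2]=[C:9](Br)[C@@H:3]1C=O`. As drawn, from left to right, this step is a 1,3-dipolar cycloaddition of a nitrile oxide to an alkene.

The carbon of the nitrile oxide meets the alkene carbon that bears the formyl group: C9-C3 forms. The oxygen of the nitrile oxide meets the alkene carbon that bears the methoxy group: O4-C8 forms. Both new bonds join the two molecules, and every atom of both reactants is present in the product. C9-N2, drawn as a triple bond in the nitrile oxide, drops to a double bond. C3-C8, the double bond of the alkene, drops to a single bond. The bond between O4 and N2 is drawn single on both sides of the arrow. The bromine, the methoxy group and the formyl group stay on the atoms that carried them, and the drawn bonds within these groups stay as they were. At the saddle point the reacting atoms C9, N2, O4, C8 and C3 form a ring of five atoms, and the carbonyl of the formyl group lies s-cis to the reacting double bond C3-C8. The product holds a five-membered ring with the formal charges gone: C8 now bears the methoxy group, a hydrogen and O4, C3 bears the formyl group, a hydrogen and C9, and C8 and C3 are both drawn as stereocentres.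

The geometries come from B3LYP-D3(BJ)/def2-SVP; the barriers, electronic energies in the gas phase, count from the separated molecules. This step's barrier is 12.2 kcal/mol at B3LYP/def2-SVP and 5.7 kcal/mol at B3LYP-D3(BJ)/def2-SVP: it moves by -6.5 kcal/mol. Eight of ten of the 1,453 steps of its class computed alike show a move between -9.1 kcal/mol and -6.3 kcal/mol, with a median of -7.7 kcal/mol: this step lies inside that span. What to allow for on a next step of this class computed alike: 1.4 kcal/mol around the barrier at B3LYP/def2-SVP with the class's median added, as in eight of ten or more of these steps. For this step too the sum came within the allowance: 4.5 kcal/mol, 1.2 kcal/mol from its barrier at B3LYP-D3(BJ)/def2-SVP.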